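Bonds to make and break, read straight off the drawing: `CC(=O)OCC[CH2:9][C:8](=O)[CH:3]=[N+:2]=[N-:4]>>CC(=O)OCC[CH2:9][CH:3]=[C:8]=O.[N:2]#[N:4]`. As drawn, from left to right, this step is a Wolff rearrangement. To make: C9-C3, a new carbon-carbon bond. To break: C9-C8, also carbon-carbon, and C3-N2, the carbon-nitrogen bond. That is one bond formed and two broken. Two further bonds, C8-C3 and N2-N4, change order.

The reactant is one open chain with no ring anywhere. At one end stands an acetate ester group. Its single-bonded oxygen carries three methylene carbons in a row, and the third of these is C9. C9 is bonded to the carbonyl carbon C8, so the chain has a ketone at this point. C8 holds its oxygen by a double bond and has C3 as its other neighbour. C3 bears one hydrogen and is double-bonded to N2, which makes up a diazo group with the terminal N4. As drawn, N2 is formally positive and N4 formally negative.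

So the reacting atoms form a short row: C9, C8, C3, N2, N4. C9 bears two hydrogens and its methylene neighbour, and these stay on C9 in both drawings. C3 keeps its hydrogen and C8 keeps its oxygen. The ester group and the two methylene carbons next to it are drawn the same on both sides of the arrow.

In the organic product, a ketene, C9 is bonded to C3 and C8-C3 rises to a double bond. C8 now bears two neighbours, C3 and its oxygen, each by a double bond. C3 bears its hydrogen, C9 and C8. N2 and N4 now make up a separate neutral molecule, `[N:2]#[N:4]`, with N2-N4 drawn as a triple bond. In this class one molecule passes through the saddle point; level, geometries and harmonic frequencies: B3LYP-D3(BJ)/def2-SVP, gas phase; both barriers count from the reactant at its lowest located minimum. Vibrations keep half a quantum each even at absolute zero: the zero-point energy; its change on the way to the saddle point goes into the barrier. This reaction's barrier: 43.1 kcal/mol in electronic energy, 39.2 kcal/mol with zero-point energy; the correction is -3.9 kcal/mol. 104 reactions counted for the class: a median correction of -3.6 kcal/mol, four in five between -3.9 kcal/mol and -3.3 kcal/mol. What to try on a further reaction of the class: take off 3.6 kcal/mol, allow a margin of 0.3 kcal/mol; at least four cases in five stayed inside that. 43.1 kcal/mol less 3.6 kcal/mol leaves 39.5 kcal/mol; computed: 39.2 kcal/mol; the gap, 0.3 kcal/mol, lies inside the margin.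

How often such an estimate holds was counted on some computed cases of the class; for further cases it may hold less often.

B3LYP-D3(BJ)/def2-SVP puts this step's electronic barrier too high: on the same geometries ωB97M-V/def2-TZVP gives 32.7 kcal/mol.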